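I begin with the drawing: `c1([nH]c2c(cccc2)n1)-n1c(c(C[CH:3]=[CH2:9])c(C)n1)O.C1CCC(CC1)[C:7]#[N+:6][O-:1]>>c1(c(C[C@H:3]2[O:1][N:6]=[C:7]([CH2:9]2)C2CCCCC2)c(O)n(n1)-c1nc2ccccc2[nH]1)C`. On the left stand two molecules. In the substrate, C3 and C9 share a double bond. C9 is the terminal carbon and C3 is the inner one. C3 is attached to a methylene group, and that group sits on a five-membered ring. That ring has two adjacent nitrogens, and it bears a methyl group and a hydroxyl group. In the cyclohexyl nitrile oxide, C7 is triple-bonded to N6. N6 carries a formal plus charge and O1 a formal minus charge. The cyclohexyl ring sits on C7. On the right stands one molecule. The product holds a new five-membered ring. I read off the bonds. Two bonds form: C9-C7 and C3-O1. C9-C3 drops to a single bond. C7-N6 is drawn as a double bond in the product.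

As drawn, the step is a cycloaddition of a nitrile oxide to a terminal alkene.

I take up a forecast now. The forecaster saw the drawings, the changing bonds, the method and the questions, and no number. The forecaster reasoned that a methylene group insulated the alkene from the ring, so no strong electronic bias should come from that part. The forecaster assumed that the cyclohexyl group on C7 would raise the barrier only slightly. It reasoned that much of the cost lay in bending the linear dipole. It expected early formation of the carbon-carbon bond to offset that cost. It judged the barrier from these points. It reasoned that the terminal carbon C9 was accessible. It reasoned that the carbon end of the dipole had the larger frontier orbital coefficient. It expected C9-C7 to be the shorter of the two forming bonds. It expected C3-O1 to be the longer one.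

Now the calculation. OrbMol v2 (a neural network potential) yielded coordinates and energies. The potential aims to copy ωB97M-V with def2-TZVPD. A small network taught on related steps at the potential's target DFT level corrected both geometries and energies. Values are gas-phase electronic energy, measured from the two partners' complex.

How high is the step? I get a barrier of 19.2 kcal/mol. The blind guess of 15.0 kcal/mol for the barrier lay 4.2 kcal/mol too low. The whole step carries a reaction energy that comes to -40.1 kcal/mol between the path's two minima. The barrier counts from one arrangement and conformer of the partners, and a lower one is not ruled out.

Now the bonds. GFN2-xTB yielded the Wiberg bond orders and the charges. The two new links at the saddle point show a bond order of 0.28 for C9-C7 at the saddle and a bond order of 0.17 for C3-O1. In that one picture, the old bonds show a bond order of 1.68 for C9-C3, a bond order of 2.12 for C7-N6 and a bond order of 1.29 for N6-O1.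

I turn to the two partners. The substrate has given up electron density at the saddle point, and the cyclohexyl nitrile oxide has taken up electron density at the saddle point.

The distances remain. In the product the new ring carries C9-C7 at 1.51 Å in the path's last minimum and C3-O1 at 1.46 Å at the product end of the path. The saddle point has C9-C7 at 2.14 Å. The forecast of 2.22 Å for C9-C7 turned out 0.08 Å too long. For the other new bond I read C3-O1 at 2.35 Å in the transition state. The forecast of 2.42 Å for C3-O1 turned out 0.07 Å too long. A hydrogen bond that is not drawn joins a hydroxyl hydrogen to O1 at all three points.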